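`Fc1ccccc1Cn1cc([C:5](C2CC2)=[O:3])c2ccccc21.[RuH:6]1<-2<-3<-4<-5<-6(<-[NH2:1]CC[N]1S(=O)(c1ccc(cc1)C)=O)<-[c]1([cH]6[c]5([cH]4[c]2(C)[cH]13)C)C`

Both sides of this step keep the fluorobenzyl group, the fused ring system that carries it, and the cyclopropyl ring on C5. Ru6 also keeps its arene ring, held side-on through all of its ring carbons, and it keeps its chelate through both nitrogens. Here is the step: `Fc1ccccc1Cn1cc([C:5](C2CC2)=[O:3])c2ccccc21.[RuH:6]1<-2<-3<-4<-5<-6(<-[NH2:1]CC[N]1S(=O)(c1ccc(cc1)C)=O)<-[c]1([cH]6[c]5([cH]4[c]2(C)[cH]13)C)C>>Fc1ccccc1Cn1cc([C@@H:5](C2CC2)[OH:3])c2ccccc21.[Ru:6]<-1<-2<-3<-4<-56([N](CC[NH:1]6)S(c6ccc(C)cc6)(=O)=O)<-[c]6(C)[cH]1[c]5(C)[cH]4[c]3(C)[cH]26`. What happens here is a transfer of two hydrogens, one from ruthenium and one from nitrogen, to a carbonyl group. I read the start first. Ru6 carries H6 directly. N1 is bonded to Ru6 and carries H1. The second nitrogen of the chelate has no hydrogen on it. C5 carries the cyclopropyl ring, the fused ring system and O3, which is a carbonyl oxygen. The ligands on Ru6 at the start include mesitylene and a tosylated ethylenediamine. The origin of both geometries and energies is OrbMol v2, which is a neural network potential. In the drawing C5-H6 and O3-H1 form while Ru6-H6 and N1-H1 break. At the end O3 is a hydroxyl oxygen, and C5 is a stereocentre with its hand fixed in the drawing.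

The drawing leaves me with questions. How far along is each hydrogen at the saddle? Does H6 travel ahead of H1? How straight is each transfer? Is the carbonyl still a carbonyl there? Does N1 stay on Ru6? Could the path stop somewhere on the way? What does the climb cost, and does the step end uphill?

I walk the path now. At the start and at the end the two molecules make up one complex. No bond lengths are given for the start and the end, as too few were checked. I turn to the hydrogens in flight. Ru6-H6 is 1.87 Å at the transition state, and C5-H6 measures 1.23 Å in the transition structure. N1-H1 is 1.16 Å at the transition state, and at the transition state O3-H1 reads 1.36 Å. The hydride still bridges metal and carbon at the transition state, nearer to carbon, while the proton is on the move. Then I check the heavy atoms. O3-C5 is 1.33 Å in the transition state, and Ru6-N1 is 2.09 Å at the saddle point. I check the lines of transfer as well. The angle Ru6-H6-C5 is 150° in the transition state, and the angle N1-H1-O3 is 166° in the transition structure. A stop on the way, at an ion pair in which only the hydride has moved, is not ruled out by this method, and it would mean a second saddle point.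

I turn to the energies. OrbMol v2 aims to copy ωB97M-V/def2-TZVPD, and a small network trained at this level on like steps corrected the electronic energies. Electronic energies include no zero-point energy, and a hydrogen moves in this step. The scale is gas-phase electronic energy, from the first minimum. The path climbs over a barrier that comes to 19.4 kcal/mol. The start is one located arrangement of the partners, in one conformer, which need not be the lowest. The alcohol side comes last. The second minimum sits 8.4 kcal/mol above the first.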